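Student: Which atoms of the phenyl azine and of methyl vinyl sulfide end up joined, and what becomes of the bonds around them?

Tutor: Let us take it slowly, beginning with what sits at each atom that reacts. In `c1ccc(-[c:6]2[n:8][cH:9][cH:10][n:1][n:3]2)cc1`, a six-membered ring of three carbons and three nitrogens, C6 carries the phenyl group and stands between N3 and N8. Opposite it in the ring lies C10, which carries one hydrogen and stands between N1 and C9. In `CS[CH:4]=[CH2:7]`, C4 carries the methylthio group and one hydrogen, and it shares a double bond with C7, a methylene end. The product as drawn is `CS[C@@H:4]1[C@:6]2(c3ccccc3)[N:8]=[CH:9][C@@H:10]([N:1]=[N:3]2)[CH2:7]1`. As drawn, from left to right, this step is a Diels-Alder reaction of an azine with an alkene.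

Two new bonds appear on the product side. C6-C4 forms, joining the phenyl-bearing ring carbon to the sulfur-bearing alkene carbon. C10-C7 forms, joining the ring carbon with the hydrogen to the methylene end. No pair of bonded atoms comes apart, and no atom leaves either molecule. C4-C7 drops to a single bond. In the ring, C6-N3 and C6-N8 drop to single bonds, and N1-C10 and C9-C10 drop to single bonds as well. N3-N1 rises to a double bond, and N8-C9 rises to a double bond. C6 now has four neighbours: N3, N8, C4 and a carbon of the phenyl group. C10 has N1, C9, C7 and one hydrogen. Three bridges of two atoms each now link C6 and C10: N3-N1, N8-C9 and C4-C7.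

Electronic energies in the gas phase are used throughout; a reaction energy is the difference between the separate, relaxed molecules of the two sides; one set of geometries, optimised at B3LYP-D3(BJ)/def2-SVP, serves both levels. From B3LYP-D3(BJ)/def2-SVP to B3LYP-D3(BJ)/def2-TZVP this step's reaction energy goes from -10.8 kcal/mol to -5.6 kcal/mol, a shift of +5.2 kcal/mol. In this class, with 586 steps counted, the same change of level shifts the reaction energy by +6.0 kcal/mol in the median, by +5.1 kcal/mol to +7.5 kcal/mol in eight of ten; among those counted, this step lies inside that span. For a further step in this class, the estimate of the reaction energy at B3LYP-D3(BJ)/def2-TZVP is the value at B3LYP-D3(BJ)/def2-SVP plus 6.0 kcal/mol, with a margin of 1.5 kcal/mol, that span's farthest reach from its median; the margin tells how well the one level can stand in for the other in this class, not how accurate either is. On this step: -10.8 kcal/mol plus 6.0 kcal/mol gives -4.8 kcal/mol; at B3LYP-D3(BJ)/def2-TZVP the calculation gives -5.6 kcal/mol; the difference, 0.8 kcal/mol, is inside the margin. On the same geometries the more reliable ωB97M-V/def2-TZVP gives this step a reaction energy of -16.1 kcal/mol.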